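Look at the bonds you have to make in `O=C1CC[N+:7](=[CH2:1])[N-:8]1.C[C:5](C1CC1)=[CH2:9]>>C[C@@:5]1(C2CC2)[CH2:1][N:7]2CCC(=O)[N:8]2[CH2:9]1`: two form, C1-C5 and N8-C9. Alongside them, C1-N7 drops to a single bond, and C5-C9 drops to a single bond. The step drawn here, read from left to right, is a 1,3-dipolar cycloaddition of an azomethine imine to an alkene.

Now read the two partners atom by atom. The dipole is `O=C1CC[N+:7](=[CH2:1])[N-:8]1`. Its ring has five atoms: a carbonyl carbon, two methylene carbons and two nitrogens. N7 carries the positive formal charge and a double bond to the methylene carbon C1, which stands outside the ring. N8 carries the negative formal charge and is bonded to N7 and to the carbonyl carbon. The alkene is `C[C:5](C1CC1)=[CH2:9]`. You can see that C5 bears a methyl group and a cyclopropyl group, and that C9 is a methylene end, joined to C5 by the double bond. C1 of the dipole meets the substituted carbon C5, and N8 meets the methylene end C9.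

Now take the product, `C[C@@:5]1(C2CC2)[CH2:1][N:7]2CCC(=O)[N:8]2[CH2:9]1`. It holds two fused five-membered rings and the cyclopropyl ring. In it, C5 is bonded to the methyl group, the cyclopropyl group, C1 and C9. C1 links C5 to N7, and C9 links C5 to N8. N7 and N8 carry no formal charge there.

You need two conventions before you follow the path. For the energies, take this: unless something else is named, an energy here is an electronic energy at B3LYP-D3(BJ)/def2-SVP in the gas phase and a barrier is counted from the complex of the two partners. For the bonds, bond orders are Wiberg bond orders in the IAO basis.

What are the distances C1 to C5 and N8 to C9 on the way up? 24% of the way along the stretch of the path in which the bonds change, the electronic energy at B3LYP-D3(BJ)/def2-SVP in the gas phase lies 12.7 kcal/mol above the complex of the two partners; C1-C5 measures 2.49 Å (bond order 0.13), N8-C9 measures 2.43 Å (0.12).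

Where does the transition state lie? The transition state comes at 47% of the stretch of the path in which the bonds change.

How high is that saddle point? The calculation gives a barrier of 17.3 kcal/mol at B3LYP-D3(BJ)/def2-SVP in the gas phase, in electronic energy, above the complex of the two partners, and right beside it stands a barrier of 20.2 kcal/mol at ωB97M-V/def2-TZVP//B3LYP-D3(BJ)/def2-SVP in the gas phase, in electronic energy, above the complex of the two partners.

How far have the two forming bonds come at the transition state? At the transition state the two forming bonds stand, on average, at 38% of their change in bond order; under 40% counts as early and over 60% as late, so it is early; the per cent of the stretch measures something else, the place on the way. Along the path the bonds change in one stage.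

Past the saddle point, look at C1-C5 and N8-C9 again. 76% of the way along the stretch of the path in which the bonds change, the electronic energy at B3LYP-D3(BJ)/def2-SVP in the gas phase lies 3.2 kcal/mol above the complex of the two partners; C1-C5 measures 1.75 Å (bond order 0.82), N8-C9 measures 1.90 Å (0.71).

At 76% of that stretch the path is not yet at its end: the energy there lies 34.3 kcal/mol above the minimum at the product end of the path. Across the whole step you have a -31.1 kcal/mol reaction energy at B3LYP-D3(BJ)/def2-SVP in the gas phase, in electronic energy, between the minima at the two ends of the path.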